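What can be read off the drawn structures before any number is asked for? The reactant `O[C@@H:7]1C[C@@H:1]1[CH2:6][OH:4]` is a three-membered carbon ring. C7 carries a hydroxyl group. Its ring neighbour C1 carries the methylene carbon C6, and C6 bears the second hydroxyl oxygen, O4. The product `O[CH:7](C[CH:1]=[CH2:6])[OH:4]` is an open chain in which both oxygens sit on C7. Between the two drawings O4-C7 forms, C1-C7 breaks, O4-C6 breaks, and C6-C1 rises to a double bond. The reacting atoms O4, C6, C1 and C7 form a ring of four atoms at the transition state.

What would one expect from this alone? The forecaster reasoned that a four-centre shift of oxygen should be costly. It thought that opening the small ring would ease the climb as C1-C7 lengthens. The forecaster argued that the hydroxyl group on C7 would steady positive character there, and that this too should soften the barrier. The forecaster reasoned that both effects act on the carbon-carbon bond, so it expected C1-C7 to be stretched well beyond its reactant length. It thought that O4-C6 would be the less advanced of the two breaking bonds, since that bond was thought to need only enough loosening for the oxygen to reach C7.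

The data set of Grambow, Pattanaik and Green reports no path followed down from this saddle point; it checked that the motion of the imaginary mode fits the bonds that change. The saddle point and the energies at ωB97X-D3/def2-TZVP are the set's: electronic energies in the gas phase, each side as the set optimised it. Ours, at B3LYP-D3(BJ)/def2-SVP on the set's geometries, are the bond orders (Wiberg, IAO basis), the IAO charges and any energy named at that level.

How long are the three bonds at the saddle point? The optimised structure has 2.09 Å for O4-C7 and 2.41 Å for C1-C7 and 1.54 Å for O4-C6 at the transition state. For reference, the ring bond shows a C1-C7 distance of 1.49 Å in the reactant, and the carbon-oxygen bond shows an O4-C6 distance of 1.41 Å. On the ring bond: the blind forecast of 2.10 Å for C1-C7 at the transition state was 0.31 Å too short. The forecast of 1.90 Å for O4-C6 was 0.36 Å too long.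

Lengths of unlike bonds are awkward to set side by side, and bond orders serve here. In shares of change, C1-C7 has made 74% of its change in bond order, and O4-C6 has made 23% of its change in bond order. Turning to the two breaking bonds as a pair: the blind forecast that C1-C7 would be further along than O4-C6 at the transition state holds: at the transition state, O4-C6 is less advanced than C1-C7. What of the new bond? O4-C7 has made 29% of its change in bond order at the transition state. Over all three, the three forming and breaking bonds have made 42% of their change in bond order on average, and this is a central transition state.

Where does the charge sit? C1 has a charge of -0.14 e on C1 in the reactant and a charge of -0.43 e on C1 at the transition state. C7 has a charge of 0.07 e on C7 in the reactant and a charge of 0.23 e on C7 at the transition state.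

How high is the climb? The calculation finds a barrier above the reactant that comes to 74.4 kcal/mol. As to that height, the blind forecast of 38.0 kcal/mol for the barrier was 36.4 kcal/mol too low. The two sides compare through a reaction energy that comes to -8.0 kcal/mol. The way back meets a reverse barrier of 82.4 kcal/mol above the product.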